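Groups straight off the drawing, `COC(=O)[C@:1]12C[C@H](c3ccoc3)[C@H:3]([CH:4]=[CH:8]1)[O:2][C:7]2=O>>COC(=O)[C:1]1=[CH:8][CH:4]=[CH:3][C@@H](c2ccoc2)C1.O=[C:7]=[O:2]`: a methyl ester group sits on C1, the lactone carbonyl carbon C7 is bonded to C1 as well, and C3 carries the ring oxygen O2 and one hydrogen, with the carbon next door bearing a furan ring. As drawn, from left to right, this step is a retro-Diels-Alder loss of carbon dioxide from the bicyclic adduct of a 2-pyrone and an alkene. Left side, one molecule: the bicyclic lactone. C1 and C3 are its bridgeheads, and three bridges of two atoms each join them: C8 and C4, linked by a double bond; C7 and O2, the lactone link; and the methylene carbon with the furan-bearing carbon. C1 has four carbon neighbours: the ester carbon, C7, C8 and the methylene carbon. C7 has a carbonyl oxygen besides O2. Right side, two molecules. One is a cyclohexadiene, a ring of six carbons carrying the ester group and the furan ring. The other is carbon dioxide, built from C7, O2 and the carbonyl oxygen of C7. Two bonds are gone on the product side: C1-C7 breaks and C3-O2 breaks. No pair of atoms gets a new bond as drawn. C1-C8 rises to a double bond, C4-C3 rises to a double bond and O2-C7 rises to a double bond, while C8-C4 drops to a single bond. C1 ends with three neighbours: the ester carbon, C8 and the methylene carbon. C3 ends bonded to C4, the furan-bearing carbon and one hydrogen. The comparison is of electronic energies in the gas phase; only the level of the energy changes: the geometries are those of B3LYP-D3(BJ)/def2-SVP; each reaction energy is taken between the separate, relaxed molecules of the two sides. This step's reaction energy is -8.2 kcal/mol at B3LYP-D3(BJ)/def2-SVP and -5.5 kcal/mol at ωB97M-V/def2-TZVP: the reaction energy shifts by +2.7 kcal/mol. For this class (384 counted steps), the shift has a median of +1.5 kcal/mol, eight of ten from +0.7 kcal/mol to +2.7 kcal/mol; this step is among those counted and lies at the upper end of that span. For a further step of this class, add 1.5 kcal/mol to the value at B3LYP-D3(BJ)/def2-SVP, and the result estimates its reaction energy at ωB97M-V/def2-TZVP, allowing 1.2 kcal/mol, that span's farthest reach from its median; it is the shift's spread that the margin measures: how near either level comes to the true value is another matter. For this step the rule yields -8.2 kcal/mol plus 1.5 kcal/mol, that is -6.7 kcal/mol, against -5.5 kcal/mol at ωB97M-V/def2-TZVP; 1.2 kcal/mol apart, inside the margin.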